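`NC(=O)[C:3](CCC/[CH:8]=[CH:5]/[CH:6]=[CH2:9])=[CH2:7]`

Two bonds have to be made here, C9-C7 and C8-C3, and the drawing shows where they go: `NC(=O)[C:3](CCC/[CH:8]=[CH:5]/[CH:6]=[CH2:9])=[CH2:7]>>NC(=O)[C@:3]12CCC[C@H:8]1[CH:5]=[CH:6][CH2:9][CH2:7]2`. The step drawn here, read from left to right, is an intramolecular Diels-Alder reaction. Alongside the two new bonds, C7-C3 drops to a single bond, C5-C8 drops to a single bond, C9-C6 drops to a single bond, and C6-C5 rises to a double bond.

Now the structures in plain terms. In the starting material, C3 carries the amide group and is double-bonded to the methylene end C7. A chain of three methylene carbons runs from C3 to C8. C8 belongs to the four-carbon unit C8, C5, C6, C9, with double bonds at C5-C8 and C9-C6 and a single bond at C6-C5. So both reacting parts sit in one molecule, and the chain ties them to each other. The two ends of that unit take up the new partners: C8 goes to C3, and C9 goes to C7. C5 and C6, the inner carbons of the unit, take up no new partner and end as the ring double bond. The drawn product is a five-membered ring fused to a six-membered ring. C3 ends up with four carbon neighbours, one of them the carbon of the amide group.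

This path has a cis ring fusion at the saddle point. The carbonyl group on C3 is s-cis there: its oxygen stands on the same side of its bond to C3 as the double bond C7-C3.

Now to the path itself. The setting, unless another is named: electronic energy, B3LYP-D3(BJ)/def2-SVP, the gas phase, with a barrier measured from the minimum at the reactant end of the path. The bond orders are of Wiberg's kind, in the IAO basis.

Where does the transition state lie? The transition state is reached at 42% of the stretch of the path in which the bonds change. How high is the climb to it? The calculation gives a barrier of 17.4 kcal/mol at B3LYP-D3(BJ)/def2-SVP in the gas phase, in electronic energy, above the minimum at the reactant end of the path, and beside it stands a barrier of 22.3 kcal/mol at ωB97M-V/def2-TZVP//B3LYP-D3(BJ)/def2-SVP in the gas phase, in electronic energy, above the minimum at the reactant end of the path. How far have the two forming bonds come at the transition state? At the transition state the two forming bonds stand, on average, at 36% of their change in bond order; under 40% counts as early and over 60% as late, so it is early; the per cent of the stretch measures something else, the place on the way. In the calculation, along the path the bonds change in one stage.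

The atoms to watch next are C9, C7, C8 and C3. The point at 50% of the stretch of the path in which the bonds change has an electronic energy at B3LYP-D3(BJ)/def2-SVP in the gas phase of 16.0 kcal/mol above the minimum at the reactant end of the path, with 1.96 Å for C9-C7 (bond order 0.62), 2.35 Å for C8-C3 (0.38). Stay with C9-C7 and C8-C3. The point at 99% of that stretch has an energy of -21.5 kcal/mol, with 1.56 Å for C9-C7 (bond order 0.99), 1.73 Å for C8-C3 (0.89).

The point at 99% of that stretch is not the path's end: its energy stands 13.8 kcal/mol above the minimum at the product end of the path. The step comes out with a -35.3 kcal/mol reaction energy at B3LYP-D3(BJ)/def2-SVP in the gas phase, in electronic energy, between the minima at the two ends of the path.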